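Exam question: which bonds are made and which change in the step `CC(=O)O[C:6]([CH:9]=[CH2:2])=[CH2:7].N#C[C:3]#[C:5]C#N>>CC(=O)O[C:6]1=[CH:9][CH2:2][C:3](C#N)=[C:5](C#N)[CH2:7]1`, and what does the calculation give for its two sides?

The bonds to be made are C2-C3 and C7-C5, both new carbon-carbon single bonds. Of the bonds already drawn, C2-C9 drops to a single bond, C6-C7 drops to a single bond, C3-C5 drops from a triple to a double bond, and C9-C6 rises to a double bond. As drawn, from left to right, this step is a Diels-Alder reaction with an alkyne as the dienophile. The diene `[CH2:2]=[CH:9][C:6](=[CH2:7])OC(C)=O` is a chain of four carbons in the order C2, C9, C6, C7, with methylene ends at C2 and C7. C6 bears an acetoxy group through its oxygen, and C9 bears one hydrogen. The dienophile `N#C[C:3]#[C:5]C#N` is dicyanoacetylene, and each of its two alkyne carbons, C3 and C5, bears a cyano group. The two ends of the dienophile are alike as drawn. The two ends of the diene differ: C7 is the end attached to the acetoxy-bearing carbon, and C2 is the end attached to C9. The product `CC(=O)O[C:6]1=[CH:9][CH2:2][C:3](C#N)=[C:5](C#N)[CH2:7]1` is one molecule, a cyclohexadiene with a six-membered carbon ring. In this ring the methylene groups at C2 and C7 separate the two double bonds.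

A reaction energy here is the product side's energy less the reactant side's, taken between the separate, relaxed molecules of the two sides; in this class two molecules become one; a single level serves throughout, B3LYP-D3(BJ)/def2-SVP in the gas phase, for geometries and harmonic frequencies too; each species counts as an ideal gas at 1 atm, 298.15 K. The correction of this step is +16.3 kcal/mol: its reaction energy is -67.7 kcal/mol in electronic energy and -51.4 kcal/mol in free energy. +13.3 kcal/mol is the entropy term by itself: two freely moving molecules have become one, which trades translation and rotation for vibration; zero-point energy and thermal enthalpy make up the other +3.0 kcal/mol of the correction. Class aside, over 22,021 computed steps in which two molecules become one, none larger than 28 non-hydrogen atoms, the corrections centre on a median of +18.1 kcal/mol, with four in five between +16.1 kcal/mol and +19.7 kcal/mol; where no class is known, add 18.1 kcal/mol to the electronic reaction energy and keep a margin of 2.0 kcal/mol. That margin comes from the classes counted, most of them cycloadditions, and does not hold for every class: many steps that join two molecules add only about 15 kcal/mol. Narrowed to this class (121 counted steps) the median correction is +16.6 kcal/mol and four in five fall between +15.6 kcal/mol and +19.0 kcal/mol; this step lies inside that range. On a further step of the class the estimate of the reaction energy in free energy is its electronic reaction energy plus 16.6 kcal/mol, give or take 2.4 kcal/mol, that range's farthest reach from its median; a margin here is on the correction alone, not on the reaction energy's own accuracy. Worked on this step, the rule by the count of molecules gives -49.6 kcal/mol; computed: -51.4 kcal/mol; 1.8 kcal/mol apart, inside the count's margin of 2.0 kcal/mol. Worked with the class's median, -67.7 kcal/mol plus 16.6 kcal/mol comes to -51.1 kcal/mol, 0.3 kcal/mol from the computed -51.4 kcal/mol, inside the class's margin of 2.4 kcal/mol; of the two the class's rule lands nearer.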